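`[H]/[N:4]=[CH:1]/[C:5](C)(N)[OH:8]`

For my own later use, start with the ring of reacting atoms at the saddle point: four atoms, C1, N4, C5 and O8. The step as drawn: `[H]/[N:4]=[CH:1]/[C:5](C)(N)[OH:8]>>C[C:5]1(N)[NH:4][CH:1]1[OH:8]`. The bonds that change in this step: a carbon-nitrogen bond forms, a carbon-oxygen bond forms, a carbon-oxygen bond breaks and a carbon-nitrogen double bond becomes a single bond; the members of its class, steps that start from one molecule, drawn from a public data set and recomputed here, share this pattern. Membership goes by the changing bonds and by which of them share an atom, not by what else the molecule bears; the largest member has 9 non-hydrogen atoms.

The reactant is one open-chain molecule with six non-hydrogen atoms: three carbons, two nitrogens and one oxygen. Of the two nitrogens, N4 is the one in the double bond; the other is the amino nitrogen on C5. N4 bears one hydrogen and stands at the end of its double bond to C1. C1 bears one hydrogen and a single bond to C5. C5 has four non-hydrogen neighbours: C1, O8, a methyl group and the amino group. O8 is a hydroxyl oxygen. N4 and C5 are joined only through C1, and O8 and C1 are joined only through C5.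

Between the two structures, C5-O8 breaks and C1-O8 forms. C5-N4 forms too, and C1-N4 drops to a single bond. The product is a three-membered ring of C1, N4 and C5, where N4 bears one hydrogen, C1 bears one hydrogen and the hydroxyl group, and C5 bears the methyl and amino groups.

Measured from the minimum at the reactant end of the path, the two barriers share one level, B3LYP-D3(BJ)/def2-SVP in the gas phase, which also gave geometries and harmonic frequencies; in this class one molecule passes through the saddle point. The energy that vibrations keep at absolute zero, the zero-point energy, differs between starting point and saddle point: that difference is added to the electronic barrier. In electronic energy the barrier is 48.4 kcal/mol, with zero-point energy 46.6 kcal/mol: this step's correction comes to -1.8 kcal/mol. 64 steps counted for the class: a median correction of -2.2 kcal/mol, four in five between -3.2 kcal/mol and -1.3 kcal/mol; this step's correction lies inside that range. With 2.2 kcal/mol taken off, the electronic barrier met the barrier with zero-point energy within 1.0 kcal/mol in at least four of five counted steps; the same serves for a further step of the class. Here: 48.4 kcal/mol less 2.2 kcal/mol leaves 46.2 kcal/mol, against 46.6 kcal/mol computed: 0.4 kcal/mol apart, inside the margin.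

How often such an estimate holds was counted on some computed cases of the class; for further cases it may hold less often.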